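`C[Si](C)(C)[C:1]1=[CH:5][C:4](=O)[C@@H:6]1C#N`

Which bonds have to be made and broken among C1, C4, C5 and C6 in `C[Si](C)(C)[C:1]1=[CH:5][C:4](=O)[C@@H:6]1C#N>>C[Si](C)(C)/[C:1]([CH:5]=[C:4]=O)=[CH:6]/C#N`?

The step drawn here, read from left to right, is an electrocyclic ring opening of a cyclobutenone to a vinylketene.

What is the molecule on the left? It is a ring of four carbon atoms that holds a ketone carbonyl and one carbon-carbon double bond.

What sits at the reacting atoms? The trimethylsilyl group stands on C1, at one end of the ring double bond, and C5, at the other end, carries a hydrogen. C4 is the carbonyl carbon. C6 carries the cyano group and a hydrogen, and it is the one stereocentre drawn.

What is the molecule on the right? It is an open chain with a ketene at one end, where C4 is doubly bonded to both the oxygen and C5. At its other end stands a double bond between C1 and C6, drawn with the trimethylsilyl and cyano groups trans across it.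

Which bonds change? C4-C6 breaks, and the ring opens there. This is the one bond lost, and the right side holds no link between atoms that were unbonded on the left. C4-C5 rises to a double bond. C1-C6 rises to a double bond. C5-C1 drops to a single bond. The stereocentre at C6 is gone on the right, where C6 is a doubly bonded carbon.

Energies, geometries and harmonic frequencies alike come from B3LYP-D3(BJ)/def2-SVP, gas phase; the two reaction energies told here are taken between the minima at the two ends of the path, as the product side's energy less the reactant side's; in this class one molecule becomes another.

The electronic reaction energy of this step, -8.1 kcal/mol, becomes -8.9 kcal/mol with zero-point energy: the correction amounts to -0.8 kcal/mol.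

Every vibration keeps some energy even at absolute zero, its zero-point energy; no molecule is gained or lost here, so the correction reflects stiffer or softer vibrations, not more or fewer of them.

Leaving the class aside and counting all 550 computed steps in which one molecule becomes another, none larger than 23 non-hydrogen atoms, around a median of +0.3 kcal/mol, four in five of the corrections lie from -1.0 kcal/mol to +2.1 kcal/mol; where no class is known, nothing is added to the electronic reaction energy; keep a margin of 1.8 kcal/mol.

Set apart as this class, 127 counted steps show a median correction of -0.9 kcal/mol, with -1.3 kcal/mol to -0.5 kcal/mol for four in five; this step lies inside that range.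

The class's rule gives a further step's reaction energy with zero-point energy as its electronic reaction energy less 0.9 kcal/mol, give or take 0.4 kcal/mol (how far that range reaches from its median); neither margin says how accurate a reaction energy is at this level: each measures the spread of the correction.

Worked on this step, the rule by the count of molecules keeps -8.1 kcal/mol; computed: -8.9 kcal/mol; 0.8 kcal/mol apart, inside the count's margin of 1.8 kcal/mol.

With the class known, -8.1 kcal/mol less 0.9 kcal/mol comes to -9.0 kcal/mol, which leaves 0.1 kcal/mol to the computed -8.9 kcal/mol, inside the class's margin of 0.4 kcal/mol; here the class's rule comes nearer.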